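What comes to mind first on seeing `C[NH:4][C:7]#N.[H]/N=[CH:5]/[O:1]N>>[H]/N=[CH:5]/[NH:4]C.N#[C:7][O:1]N`? The forecaster thought of one concerted event in which two single bonds trade partners. N4 carries the methyl group and is bonded to the cyano carbon C7. C5 carries the imine nitrogen and O1, and O1 carries the amino group. The bonds N4-C5 and C7-O1 form, the bonds C5-O1 and N4-C7 break, and the reacting atoms make a ring of four atoms at the transition state.

The forecaster reasoned that nothing would help this ring: no proton relay and no polar catalyst. The two new bonds would have to form while the two old ones were still largely intact, so the overlap should be poor and the barrier should be high. The linear cyano carbon C7 would also have to bend as the oxygen came in, which would add to the cost. The forecaster reasoned that the gain on one side would roughly cancel the loss on the other, so that the exchange would be close to even in energy. That should place the transition state near the middle of the path, leaning toward neither end. Both nitrogen-carbon bonds should be partial at the transition state and of similar size. The forecaster pictured N4-C7 as stretched from a short conjugated bond. It expected the forming N4-C5 to be somewhat longer than that.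

Now the calculation. To name the players, partner A is `[H]/N=[CH:5]/[O:1]N`, which bears O1 and C5, and partner B is `C[NH:4][C:7]#N`, which bears N4 and C7. The optimised structure at the top of the path carries a single imaginary frequency of 391i cm-1. Take the new bond at the incoming nitrogen, with N4-C5 measuring 1.61 Å at the transition state. The forecast of 1.95 Å for N4-C5 is 0.34 Å longer than the calculated value. The bond that nitrogen is leaving starts out as N4-C7 measuring 1.33 Å at the reactant end of the path, and the transition state has N4-C7 measuring 1.44 Å at the transition state. The forecast of 1.80 Å for N4-C7 is 0.36 Å longer than the calculated value. The two bonds at the oxygen stand at C5-O1 measuring 1.76 Å and C7-O1 measuring 1.91 Å.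

Lengths alone give no measure of how far each change has run, so bond orders come next. By bond order is meant the Wiberg bond order in the IAO basis, by charge the IAO charge, at B3LYP-D3(BJ)/def2-SVP. Around C5 the calculation has a bond order of 0.72 for N4-C5 at the transition state and a bond order of 0.49 for C5-O1. Around C7 stand a bond order of 0.31 for C7-O1 and a bond order of 0.93 for N4-C7. N4-C5 has covered 57% of the way to its product bond order, and C5-O1 has covered 57% of the way to its product bond order. C7-O1 has covered 26% of the way to its product bond order, and N4-C7 has covered 24% of the way to its product bond order. On average the four forming and breaking bonds stand at 41% of their change in bond order. The blind forecast that the transition state would be central holds: the transition state is central. As for the sequence, along the path C7-O1 lags behind N4-C5, and along the path N4-C7 lags behind C5-O1.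

Next comes the price of the step. Barriers are counted from the separated molecules; unless something else is named they are given in electronic energy, in the gas phase, at ωB97M-V/def2-TZVP//B3LYP-D3(BJ)/def2-SVP. Which way does charge run between the partners? The gap from the HOMO of partner B to the LUMO of partner A at B3LYP-D3(BJ)/def2-SVP, 7.3 eV, is smaller than the gap from the HOMO of partner A to the LUMO of partner B at B3LYP-D3(BJ)/def2-SVP, 8.0 eV. Partner B has given up 0.28 e of charge at the transition state, and partner A has taken up 0.28 e of charge at the transition state.

What does each molecule pay to reach this geometry? The electronic distortion energy of partner B at B3LYP-D3(BJ)/def2-SVP in the gas phase, 15.4 kcal/mol, is smaller than that of partner A, 63.3 kcal/mol. The two distorted partners then meet with an electronic interaction energy of -19.7 kcal/mol between the two distorted partners at the transition state at B3LYP-D3(BJ)/def2-SVP in the gas phase. The 63.3 kcal/mol of electronic energy to distort partner A, the 15.4 kcal/mol of electronic energy to distort partner B and the electronic interaction energy of -19.7 kcal/mol between them add up to the barrier of 59.0 kcal/mol in electronic energy above the separated molecules at B3LYP-D3(BJ)/def2-SVP in the gas phase. For the step as a whole the calculation has a reaction energy in electronic energy between the separate, relaxed molecules of the two sides at ωB97M-V/def2-TZVP//B3LYP-D3(BJ)/def2-SVP in the gas phase that comes to 9.8 kcal/mol. At this level the step is more uphill than the close to even exchange that the forecaster expected. The climb itself comes out as a 62.6 kcal/mol barrier in electronic energy above the separated molecules at ωB97M-V/def2-TZVP//B3LYP-D3(BJ)/def2-SVP in the gas phase. The blind forecast of 48.0 kcal/mol for the barrier in electronic energy above the separated molecules at ωB97M-V/def2-TZVP//B3LYP-D3(BJ)/def2-SVP in the gas phase lies 14.6 kcal/mol under the calculated value.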